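Trifluoromethyl groups, a furan ring and hydrogens sit on or next to the reacting atoms of this step, drawn with its labels as `FC(F)(F)[C:9]1=[C:5](C(F)(F)F)[C@@:1]2(c3ccco3)O[C@@H:3]1[CH:4]=[CH:2]2>>FC(F)(F)[c:9]1[c:5](C(F)(F)F)[c:1](-c2ccco2)o[cH:3]1.[CH:2]#[CH:4]`. The step drawn here, read from left to right, is a retro-Diels-Alder loss of an alkyne from a 7-oxanorbornadiene to a furan. In the reactant, C5 and C9 each carry a trifluoromethyl group and share a double bond. C1 is a bridgehead carbon and bears a furan ring, attached through a ring carbon next to that ring's oxygen. C3 is the other bridgehead and bears one hydrogen. An oxygen bridge spans C1 and C3, across a six-membered carbon ring made up of C1, C2, C4, C3, C9 and C5. C2 and C4 each bear one hydrogen and share the other double bond of the reactant. Two bonds break in the step, C1-C2 and C3-C4. No pair of atoms that is bonded on the product side lacks a bond in the reactant. C2 and C4 leave as acetylene, one of the two products, and C4-C2 rises to a triple bond. The other product is a furan, whose five-membered ring consists of C1, C5, C9, C3 and the bridging oxygen. Written with localised double bonds, this ring shows the following changes: C1-C5 rises to a double bond, C9-C3 rises to a double bond, and C5-C9 drops to a single bond. The reactant has stereocentres at C1 and C3, and the products have none. A single level serves throughout, B3LYP-D3(BJ)/def2-SVP in the gas phase, for geometries and harmonic frequencies too; throughout this class one molecule becomes two; a reaction energy here is the product side's energy less the reactant side's, taken between the separate, relaxed molecules of the two sides; 298.15 K, every species an ideal gas at 1 atm. The electronic reaction energy of this step, 11.1 kcal/mol, becomes -3.2 kcal/mol in free energy: the correction amounts to -14.3 kcal/mol. The entropy term alone comes to -11.9 kcal/mol: two molecules move and turn freely where one did, and what was vibration is now free motion; the rest of the correction, -2.4 kcal/mol, is zero-point energy and thermal enthalpy. Taking every class together, over 8,144 computed steps in which one molecule becomes two, none larger than 24 non-hydrogen atoms, the corrections centre on a median of -15.1 kcal/mol, with four in five between -17.1 kcal/mol and -13.3 kcal/mol; where no class is known, take 15.1 kcal/mol off the electronic reaction energy and keep a margin of 2.0 kcal/mol. The margin is too narrow for some kinds of splitting, though, which take off about 18 kcal/mol. The 242 steps counted for this class have their median correction at -15.6 kcal/mol, and four in five of the corrections lie between -17.3 kcal/mol and -14.8 kcal/mol; this step lies over that range. The reaction energy in free energy of a further step of this class is estimated by its electronic reaction energy less 15.6 kcal/mol, the margin being 1.7 kcal/mol, that range's farthest reach from its median; a margin here is on the correction alone, not on the reaction energy's own accuracy. On this step the coarser rule gives -4.0 kcal/mol against -3.2 kcal/mol computed: 0.8 kcal/mol apart, inside the coarser rule's margin of 2.0 kcal/mol. By the class's median, 11.1 kcal/mol less 15.6 kcal/mol, the estimate for this step is -4.5 kcal/mol: a gap of 1.3 kcal/mol to the computed -3.2 kcal/mol, inside the class's margin of 1.7 kcal/mol; on this step the rule by the count of molecules is the closer of the two; a step beyond the end of the class's range that lies nearer the median can still lie inside the class's margin, which is that range's longer side.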